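`C1CC1[CH2:4][OH:6].CC/[CH:7]=[N:3]/C>>C1CC1[CH:4]=[O:6].CC[CH2:7][NH:3]C`

`C1COC([CH2:4][OH:6])O1.CC/[CH:7]=[N:3]/C>>C1COC([CH:4]=[O:6])O1.CC[CH2:7][NH:3]C`

Each of the two reactions drawn here, read from left to right, is an uncatalysed transfer of two hydrogens from an alcohol to an imine.

The single change between the two structures is the ring on C4: the cyclopropyl member carries a three-membered carbon ring there, and the 1,3-dioxolan-2-yl member a five-membered ring in which the attached carbon stands between two ring oxygens. In each member this ring is bonded directly to C4, an atom that loses a bond in the reaction, and none of the ring's own atoms is labelled as reacting. The alcohol is a primary alcohol in both members: C4 bears the ring, O6, H4 and a second hydrogen, and O6 carries H6. The other reactant is one imine, common to both members, with an ethyl group on C7, a methyl group on N3 and a double bond joining C7 and N3. In both reactions H4-C4 breaks and H4-C7 forms, while O6-H6 breaks and H6-N3 forms. C4-O6 rises to a double bond, and C7-N3 drops to a single bond. The products are an aldehyde, with the ring still on C4, and a secondary amine, in which N3 bears the methyl group, a propyl chain and the former H6.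

The kind of energy and the medium stay the same throughout: electronic energy, in the gas phase; which barrier is the lower is said only for gaps over 1.0 kcal/mol; both levels use one set of geometries, optimised at B3LYP-D3(BJ)/def2-SVP; both members' barriers are counted from the separated molecules.

The cyclopropyl member comes to a barrier of 19.5 kcal/mol at B3LYP-D3(BJ)/def2-SVP, the 1,3-dioxolan-2-yl member to one of 18.1 kcal/mol, a gap of 1.4 kcal/mol with the 1,3-dioxolan-2-yl member as the lower.

The cyclopropyl member's barrier stands at 24.2 kcal/mol and the 1,3-dioxolan-2-yl member's at 23.7 kcal/mol at B3LYP-D3(BJ)/def2-TZVP; with 0.5 kcal/mol between the two, the barriers are too close to call.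

The change from B3LYP-D3(BJ)/def2-SVP to B3LYP-D3(BJ)/def2-TZVP moves the cyclopropyl member's barrier by +4.7 kcal/mol and the 1,3-dioxolan-2-yl member's by +5.6 kcal/mol; the gap between the two, counted as the 1,3-dioxolan-2-yl member's barrier less the cyclopropyl member's, changes from -1.4 kcal/mol to -0.5 kcal/mol, by 0.9 kcal/mol.

Over 192 counted pairs, made of 189 reactions of this class, the same change of level moves a barrier by 5.8 kcal/mol in the median and a pair's gap by 0.3 kcal/mol, sizes without sign; eight of ten gaps move by 0.8 kcal/mol or less; 103 of the pairs have a gap that is called at B3LYP-D3(BJ)/def2-SVP: at B3LYP-D3(BJ)/def2-TZVP the order is kept in 87 of these, turned round in none and too close to call in 16; the class's count takes in this pair too.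

When a further pair of the class is taken up, the gap at B3LYP-D3(BJ)/def2-TZVP is estimated as the gap at B3LYP-D3(BJ)/def2-SVP, plus or minus 0.8 kcal/mol in eight cases of ten; the barriers themselves move at least twice as far: 5.8 kcal/mol in the median against 0.3 kcal/mol; how true either level is lies outside these numbers.

Worked on this pair: a move of 0.9 kcal/mol, beyond the allowance of 0.8 kcal/mol; the order of the two is called at B3LYP-D3(BJ)/def2-SVP and too close to call at B3LYP-D3(BJ)/def2-TZVP.

How often such an estimate holds was counted on some computed cases of the class; for further cases it may hold less often.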